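Exam question: follow the step `C[C:3]([CH3:1])=[CH:6][C-:9](C)[N+:10]#[C:4]c1c(F)c(F)c(F)c(F)c1F>>C[C:3](=[CH2:1])/[CH:6]=[C:9](C)\[N:10]=[CH:4]\c1c(F)c(F)c(F)c(F)c1F` from the reactant end of the path to the product end, and say which bonds change, where the transition state lies and how high the barrier is.

At the reactant end of the path stands `C[C:3]([CH3:1])=[CH:6][C-:9](C)[N+:10]#[C:4]c1c(F)c(F)c(F)c(F)c1F`. C1 is a methyl carbon that carries H1 and is joined to C3. C3 also bears a second methyl group and is double bonded to C6. C6 is single bonded to C9, which bears a methyl group and the formal negative charge. C9 is joined to N10, which bears the formal positive charge and is triply bonded to C4. C4 carries the pentafluorophenyl ring and, at this end, no hydrogen. The chain from C1 to C4 runs over six atoms: C1, C3, C6, C9, N10 and C4.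

As drawn, from left to right, this step is a [1,6] shift of hydrogen from a methyl group, cis to the dipole on the far carbon of the vinyl group, to the nitrile carbon of a C-vinyl nitrile ylide, giving a 2-azatriene.

The other end of the path is `C[C:3](=[CH2:1])/[CH:6]=[C:9](C)\[N:10]=[CH:4]\c1c(F)c(F)c(F)c(F)c1F`, which has no formal charges. There C4 bears the former H1 and the ring, N10 is double bonded to C4, and C1 is a methylene end on C3. The drawing marks out two bonds: H1-C1 breaks and H1-C4 forms. Along the chain, C1-C3 rises to a double bond, C6-C9 rises to a double bond and C3-C6 drops to a single bond.

To follow H1 along the path, energies and bond orders are needed. What follows is electronic energy at B3LYP-D3(BJ)/def2-SVP in the gas phase, with each barrier counted from the minimum at the reactant end of the path, wherever nothing else is named. The bond orders are of Wiberg's kind, in the IAO basis and the charges are IAO charges. Along the path the bonds change in one stage.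

The atoms to look at are C1, H1 and C4: once 2% of the stretch of the path in which the bonds change lies behind, the electronic energy at B3LYP-D3(BJ)/def2-SVP in the gas phase has come to 4.5 kcal/mol above the minimum at the reactant end of the path; H1-C4 measures 2.08 Å (bond order 0.05), H1-C1 measures 1.11 Å (0.89).

Where does the transition state lie? The transition state comes at 62% of the stretch of the path in which the bonds change.

How high does the barrier stand? In the calculation, the path has a barrier that comes to 10.7 kcal/mol in electronic energy above the minimum at the reactant end of the path at B3LYP-D3(BJ)/def2-SVP in the gas phase. Beside it, the calculation has a barrier that comes to 14.6 kcal/mol in electronic energy above the minimum at the reactant end of the path at ωB97M-V/def2-TZVP//B3LYP-D3(BJ)/def2-SVP in the gas phase.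

How far have the bond changes come at the transition state? Judged by how far the bond changes have come at the transition state, 44% on average (under 40% early, over 60% late), the transition state is central; the per cent of the stretch says where it lies on the way, which is another measure.

The bonds to read at this place are H1-C1 and H1-C4: once 62% of the stretch of the path in which the bonds change lies behind, the electronic energy at B3LYP-D3(BJ)/def2-SVP in the gas phase has come to 10.7 kcal/mol above the minimum at the reactant end of the path; H1-C4 measures 1.41 Å (bond order 0.40), H1-C1 measures 1.31 Å (0.52).

The point at 62% of that stretch is not the path's end: its energy stands 27.6 kcal/mol above the minimum at the product end of the path. For the whole step the calculation gives a reaction energy that comes to -16.9 kcal/mol in electronic energy between the minima at the two ends of the path at B3LYP-D3(BJ)/def2-SVP in the gas phase.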